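Which bonds have to be made and broken in `O=C1CC[N+:1](=[CH2:5])[N-:8]1.c1cncc([C:6]#[CH:7])c1>>O=C1CC[N:1]2[CH2:5][CH:7]=[C:6](c3cccnc3)[N:8]12`? Two new bonds have to be made, C5-C7 and N8-C6, and no bond breaks outright. Look closer and you see what else has to give: C5-N1 drops to a single bond, and C7-C6, drawn triple in `C#Cc1cccnc1`, is drawn double in `O=C1CCN2CC=C(c3cccnc3)N12`.

Where do the new bonds land? C5 is the methylene end of `[CH2:5]=[N+:1]1CCC(=O)[N-:8]1`, and N8 is the ring nitrogen with the negative charge, bonded to N1 and the carbonyl carbon. C7 is the alkyne carbon with the hydrogen, and C6 carries the pyridine ring. Go round the atoms N1, C5, C7, C6 and N8 and you see a new five-membered ring close, sharing N1 and N8 with the old one.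

As drawn, from left to right, this step is a 1,3-dipolar cycloaddition of an azomethine imine to an alkyne.

What is open, then? How high is the saddle point, and how far does that number differ from level to level? You work with one set of structures: the saddle point and the minima on both sides were optimised at B3LYP-D3(BJ)/def2-SVP, and every other level you meet now is a single point on those structures.

Start with the level of the geometry. The level is B3LYP-D3(BJ)/def2-SVP in the gas phase, the energies are given in electronic energy and a barrier is counted from the separated molecules, unless something else is named. For the saddle point the calculation finds a 2.4 kcal/mol barrier in electronic energy above the separated molecules at B3LYP-D3(BJ)/def2-SVP in the gas phase. The whole step comes with a reaction energy that comes to -60.4 kcal/mol in electronic energy between the separate, relaxed molecules of the two sides at B3LYP-D3(BJ)/def2-SVP in the gas phase.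

Now keep the structures and change the level. Your next stop is B3LYP-D3(BJ)/6-31G(d). What about the reaction energy? You get a reaction energy that comes to -59.8 kcal/mol in electronic energy between the separate, relaxed molecules of the two sides at B3LYP-D3(BJ)/6-31G(d)//B3LYP-D3(BJ)/def2-SVP in the gas phase. And the barrier? Set against B3LYP-D3(BJ)/def2-SVP, B3LYP-D3(BJ)/6-31G(d)//B3LYP-D3(BJ)/def2-SVP moves the barrier, counted from the separated molecules, by 1.0 kcal/mol: the two values count as about the same; both barriers are in electronic energy in the gas phase. The value itself is a 1.4 kcal/mol barrier in electronic energy above the separated molecules at B3LYP-D3(BJ)/6-31G(d)//B3LYP-D3(BJ)/def2-SVP in the gas phase. You can also start the count elsewhere, and then you have a 12.0 kcal/mol barrier in electronic energy above the complex of the two partners at B3LYP-D3(BJ)/6-31G(d)//B3LYP-D3(BJ)/def2-SVP in the gas phase. The depth of the complex is no sharp number here: in a double-zeta basis close partners borrow each other's basis functions, and that lowers both the complex and the transition state by a few kcal/mol against the separated molecules.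

Turn now to M06-2X/6-31G(d). Its saddle point stands at a 5.0 kcal/mol barrier in electronic energy above the separated molecules at M06-2X/6-31G(d)//B3LYP-D3(BJ)/def2-SVP in the gas phase, and the step as a whole comes with a reaction energy that comes to -62.4 kcal/mol in electronic energy between the separate, relaxed molecules of the two sides at M06-2X/6-31G(d)//B3LYP-D3(BJ)/def2-SVP in the gas phase. What is the shift? Set against B3LYP-D3(BJ)/def2-SVP, M06-2X/6-31G(d)//B3LYP-D3(BJ)/def2-SVP raises the barrier, counted from the separated molecules, by 2.6 kcal/mol; both barriers are in electronic energy in the gas phase.

Keep that name and change the basis set, and the calculation has a 7.1 kcal/mol barrier in electronic energy above the separated molecules at M06-2X/6-311+G(d,p)//B3LYP-D3(BJ)/def2-SVP in the gas phase. For the whole step you find a reaction energy that comes to -56.8 kcal/mol in electronic energy between the separate, relaxed molecules of the two sides at M06-2X/6-311+G(d,p)//B3LYP-D3(BJ)/def2-SVP in the gas phase. And the shift? Set against B3LYP-D3(BJ)/def2-SVP, M06-2X/6-311+G(d,p)//B3LYP-D3(BJ)/def2-SVP raises the barrier, counted from the separated molecules, by 4.7 kcal/mol; both barriers are in electronic energy in the gas phase.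

One name remains, ωB97X-D/6-311+G(d,p). What does it give you? The saddle point comes out with a 7.8 kcal/mol barrier in electronic energy above the separated molecules at ωB97X-D/6-311+G(d,p)//B3LYP-D3(BJ)/def2-SVP in the gas phase. The two ends of the step are separated by a reaction energy that comes to -59.3 kcal/mol in electronic energy between the separate, relaxed molecules of the two sides at ωB97X-D/6-311+G(d,p)//B3LYP-D3(BJ)/def2-SVP in the gas phase. Last, the shift: set against B3LYP-D3(BJ)/def2-SVP, ωB97X-D/6-311+G(d,p)//B3LYP-D3(BJ)/def2-SVP raises the barrier, counted from the separated molecules, by 5.4 kcal/mol; both barriers are in electronic energy in the gas phase.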